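`N#C[C:5]1=[CH:9][CH:4]=[CH:2]C1.N#C[C:3]#[CH:6]>>N#C[C@:5]12C[C@H:2]([CH:4]=[CH:9]1)[CH:6]=[C:3]2C#N`

`C[C:5]1=[CH:9][CH:4]=[CH:2]C1.N#C[C:3]#[CH:6]>>C[C@:5]12C[C@H:2]([CH:4]=[CH:9]1)[CH:6]=[C:3]2C#N`

One class holds both reactions shown: taken from left to right as drawn, either one is a Diels-Alder reaction with an alkyne as the dienophile.

Both the cyano member and the methyl member have the same alkyne on the left-hand side, with a cyano group on C3 and a hydrogen on C6. Beside it stands a five-membered ring made of C5, C9, C4, C2 and one methylene carbon, with double bonds C5-C9 and C4-C2. The right-hand side of each reaction is one molecule, in which a six-membered ring runs through C5, C9, C4, C2, C6 and C3 and the methylene carbon links C5 and C2. Two new bonds appear there: C5-C3 forms between the five-membered ring and the alkyne, and C2-C6 forms as well. C5-C9 drops to a single bond, and so does C4-C2; C9-C4 rises to a double bond; C3-C6, a triple bond on the left-hand side, is a double bond on the right-hand side. The one group changed is the group on C5: a cyano group in the cyano member, a methyl group in the methyl member. On each side it stands directly on an atom whose bonds change: on the left-hand side on C5 of the C5-C9 double bond, on the right-hand side on C5 of the new C5-C3 bond.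

The level B3LYP-D3(BJ)/def2-SVP and electronic energy are common to the four reaction energies; lower means further towards the negative; at 1.0 kcal/mol or less apart, two reaction energies are too close to call; in the solvent model no structure is relaxed again: reactants and products stand as optimised in the gas phase; both reaction energies are defined alike: the difference between the separate, relaxed molecules of the two sides, with the left-hand side subtracted. In the gas phase the cyano member shows a reaction energy of -30.3 kcal/mol, the methyl member one of -38.2 kcal/mol; the difference comes to 7.9 kcal/mol, and the lower value belongs to the methyl member. In a conductor-like polarizable continuum model of acetonitrile the reaction energy of the cyano member is -30.0 kcal/mol and that of the methyl member -37.6 kcal/mol; the two differ by 7.6 kcal/mol, with the methyl member the lower. The difference, the methyl member's reaction energy less the cyano member's, is itself a reaction energy: that of a formal exchange, the methyl member's reaction run forwards and the cyano member's run backwards. On going from the gas phase to the conductor-like model of acetonitrile the reaction energy of the cyano member shifts by +0.3 kcal/mol, the one of the methyl member by +0.6 kcal/mol; the difference was -7.9 kcal/mol and becomes -7.6 kcal/mol: a change of 0.3 kcal/mol. For this class the count runs over 67 pairs, which draw on 89 reactions: the median sizes are 1.1 kcal/mol for the shift of a reaction energy and 0.4 kcal/mol for the change of a difference; in eight pairs out of ten the change stays at 0.9 kcal/mol or less; a lower member can be named in the gas phase in 53 pairs: in the conductor-like model of acetonitrile the same member is lower in 46, the other in none, and the call is too close in 7; this pair was itself counted. In the case of one more pair from this class, carry the difference in the gas phase over unchanged; eight times out of ten the difference in the conductor-like model of acetonitrile lies within 0.9 kcal/mol of that; in 46 of the 53 ranked pairs the lower member stays the same; single reaction energies are shifted at least twice as much, 1.1 kcal/mol against 0.4 kcal/mol in the median; the counts compare one setting with the other and give no verdict on the continuum model. Held against that rule, this pair's difference changes by 0.3 kcal/mol, within the rule's 0.9 kcal/mol; the ranking is the same both times: the methyl member lies lower in the gas phase and in the conductor-like model of acetonitrile.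

How often such an estimate holds was counted on some computed cases of the class; for further cases it may hold less often.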